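The bonds to be made in `CS(=O)(=O)[N:6]=[N+:3]=[N-:2].O=C1OCC[C:9]1=[CH2:8]>>CS(=O)(=O)[N:6]1[N:3]=[N:2][CH2:8][C@:9]12CCOC2=O` are N6-C9 and N2-C8. The azide `CS(=O)(=O)[N:6]=[N+:3]=[N-:2]` is a chain of three nitrogen atoms with a methanesulfonyl group on N6. N3 is the central atom of the chain and bears the formal positive charge, while the terminal atom N2 bears the formal negative charge. The alkene `[CH2:8]=[C:9]1CCOC1=O` is a five-membered lactone with an exocyclic methylene group. C8 is that methylene end, and C9 is the ring carbon that holds it, joined also to the carbonyl carbon. The product `CS(=O)(=O)[N:6]1[N:3]=[N:2][CH2:8][C@:9]12CCOC2=O` holds every atom of both molecules and has two five-membered rings that share one carbon atom. That shared atom is C9. In the new ring, N6 is joined to N3, N3 to N2, N2 to C8, C8 to C9 and C9 to N6, so each new bond ties one end of the nitrogen chain to one end of the carbon-carbon double bond. As drawn, N6-N3 drops to a single bond and C9-C8 drops to a single bond. In the product, C9 carries four different neighbours: N6, C8, the carbonyl carbon and a ring methylene carbon.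

As drawn, from left to right, this step is a 1,3-dipolar cycloaddition of an azide to an alkene.

In what follows, unless the sentence names something else, read every energy as electronic energy at B3LYP-D3(BJ)/def2-SVP in the gas phase and every barrier as measured from the complex of the two partners. Throughout, the bond orders are of Wiberg's kind, in the IAO basis. The path has a single stage. The atoms to watch are N6, C9, N2 and C8. 3% into the stretch of the path in which the bonds change, the electronic energy at B3LYP-D3(BJ)/def2-SVP in the gas phase stands at 10.7 kcal/mol above the complex of the two partners; N6-C9 is 2.54 Å long (bond order 0.05), N2-C8 is 2.51 Å long (0.07). Where, on the way to N6-C9 and N2-C8, does the transition state lie? 43% of the stretch of the path in which the bonds change lies before the transition state. How far have N6-C9 and N2-C8 come there, by their bond orders? The two forming bonds have made 37% of their change in bond order at the transition state, on average: by that measure (under 40% early, over 60% late) it is early; where it lies on the way, in per cent of the stretch, is another measure. How high does the transition state stand? The climb comes out as a 20.2 kcal/mol barrier at B3LYP-D3(BJ)/def2-SVP in the gas phase, in electronic energy, above the complex of the two partners. Beside it stands a 25.4 kcal/mol barrier at ωB97M-V/def2-TZVP//B3LYP-D3(BJ)/def2-SVP in the gas phase, in electronic energy, above the complex of the two partners.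

Again N6-C9 and N2-C8 are the bonds to look at. 73% into the stretch of the path in which the bonds change, the electronic energy at B3LYP-D3(BJ)/def2-SVP in the gas phase stands at 9.8 kcal/mol above the complex of the two partners; N6-C9 is 1.95 Å long (bond order 0.58), N2-C8 is 1.58 Å long (0.88). At 73% of that stretch the path is not yet at its end: the energy there lies 25.7 kcal/mol above the minimum at the product end of the path. Over the whole path, the calculation gives a -15.9 kcal/mol reaction energy at B3LYP-D3(BJ)/def2-SVP in the gas phase, in electronic energy, between the minima at the two ends of the path.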